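`C/[N:6]=[CH:5]/C.C#[C:8][NH:1]C`

The bonds at stake are N1-C5, C8-N6, N1-C8 and C5-N6, in the reaction as drawn: `C/[N:6]=[CH:5]/C.C#[C:8][NH:1]C>>C#[C:8][N:6](C)[C@H:5](C)[NH:1]C`. The class of this step gathers steps that start from two molecules, drawn from a public data set and recomputed at one level, in each of which, as here, two carbon-nitrogen bonds form, a carbon-nitrogen bond breaks and a carbon-nitrogen double bond becomes a single bond. In the steps of one class the same bonds change and the same ones share an atom; the members have at most 10 non-hydrogen atoms.

What are the two molecules? The first is an imine, with a double bond between C5 and N6: C5 bears a methyl group and a hydrogen, and N6 bears a methyl group. The second is an ynamine: N1 bears a hydrogen, a methyl group and an ethynyl group, attached through C8, and C8 is triple-bonded to a terminal carbon with one hydrogen.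

Which bonds change? N1-C8 breaks and C8-N6 forms, so the ethynyl group is attached to N6 in the product. N1-C5 forms, and C5-N6 drops to a single bond.

Which atoms meet at the saddle point? The reacting atoms N1, C5, N6 and C8 form a ring of four atoms there.

What is new in the product? C5 now bears two nitrogens, N1 and N6, and is drawn as a stereocentre. N6 has three single bonds, one of them to the ethynyl group, and N1 bears C5 in place of that group.

Measured from the separated molecules, the two barriers share one level, B3LYP-D3(BJ)/def2-SVP in the gas phase, which also gave geometries and harmonic frequencies; in this class two molecules meet at the saddle point. A barrier with zero-point energy is the electronic barrier plus the change in the energy that vibrations retain at absolute zero. The electronic barrier of this step, 47.1 kcal/mol, becomes 48.5 kcal/mol with zero-point energy: the correction amounts to +1.4 kcal/mol. +1.2 kcal/mol is the median correction over 102 of the class's steps, and +0.1 kcal/mol to +1.9 kcal/mol holds four in five of them; the step told here lies inside that range. To estimate a further step of this class, add 1.2 kcal/mol to its electronic barrier and expect to be within 1.1 kcal/mol, as for at least four in five counted steps. 47.1 kcal/mol plus 1.2 kcal/mol makes 48.3 kcal/mol; computed: 48.5 kcal/mol; the gap, 0.2 kcal/mol, lies inside the margin. With the geometries unchanged, a better level, ωB97M-V/def2-TZVP, gives this step an electronic barrier of 54.6 kcal/mol.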